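`O=[c:2]1[o:4][n:7][c:8]([CH2:3]CC(F)(F)F)[o:1]1>>O=[C:2]=[O:4].FC(F)(F)C[CH2:3][N:7]=[C:8]=[O:1]`

`O=[c:2]1[o:4][n:7][c:8]([CH2:3]CC2CCC2)[o:1]1>>O=[C:2]=[O:4].C1CC(C[CH2:3][N:7]=[C:8]=[O:1])C1`

One class holds both reactions shown: taken from left to right as drawn, either one is a loss of carbon dioxide from a dioxazolone to an isocyanate (the Lossen type).

One group separates the two structures: the trifluoromethyl member carries a trifluoromethyl group where the cyclobutyl member carries a cyclobutyl group. On the left-hand side of each reaction stands one molecule, a five-membered ring with a side chain of two methylene carbons that ends in the changed group. The ring atoms are C2, which also bears a carbonyl oxygen, then O4, N7, C8 and O1, and C3 is the chain carbon bonded to C8. The right-hand side holds two molecules: carbon dioxide, made up of C2, O4 and the carbonyl oxygen, and an isocyanate, which holds N7, C8, O1 and the chain. In both members C3-N7 forms as a new bond, and C3-C8, N7-O4 and C2-O1 are gone. C8-O1 rises to a double bond, and O4-C2 rises to a double bond. The changed group is bonded to the unlabelled methylene carbon of the chain, and that carbon lies between the group and C3 on both sides: the chain reads C8, C3, methylene carbon, group on the left-hand side and N7, C3, methylene carbon, group on the right-hand side.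

One definition serves both members: right-hand side less left-hand side, taken between the separate, relaxed molecules of the two sides; the reaction energies compared are electronic ones, for the gas phase; the same structures, those optimised at B3LYP-D3(BJ)/def2-SVP, are used at both levels; lower means more negative or less positive, and a lower member is named only where the two differ by more than 1.0 kcal/mol.

At B3LYP-D3(BJ)/def2-SVP the reaction energy of the trifluoromethyl member is -39.4 kcal/mol and that of the cyclobutyl member -38.1 kcal/mol; the trifluoromethyl member's reaction energy is the lower of the two, by 1.3 kcal/mol.

At B3LYP-D3(BJ)/def2-TZVP, -43.6 kcal/mol is computed as the reaction energy of the trifluoromethyl member, -42.5 kcal/mol as that of the cyclobutyl member: the trifluoromethyl member is lower in reaction energy by 1.1 kcal/mol.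

The difference, the cyclobutyl member's reaction energy less the trifluoromethyl member's, is what a formal exchange would cost or give: the cyclobutyl member's reaction forwards together with the trifluoromethyl member's backwards.

Putting B3LYP-D3(BJ)/def2-TZVP in place of B3LYP-D3(BJ)/def2-SVP shifts the trifluoromethyl member's reaction energy by -4.2 kcal/mol and the cyclobutyl member's by -4.4 kcal/mol; the difference was +1.3 kcal/mol and becomes +1.1 kcal/mol: a change of 0.2 kcal/mol.

In this class, where 269 pairs of 190 reactions are counted, signs aside, the median is 3.8 kcal/mol for a reaction energy's shift and 0.1 kcal/mol for a difference's change, and 0.3 kcal/mol bounds the change in eight pairs out of ten; of 104 pairs with a lower member at B3LYP-D3(BJ)/def2-SVP, that member is still the lower at B3LYP-D3(BJ)/def2-TZVP in 101, the other one in none, and the call is too close in 3; this pair was itself counted for the class.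

For one more pair from the class, estimate the difference at B3LYP-D3(BJ)/def2-TZVP by the one at B3LYP-D3(BJ)/def2-SVP; eight times out of ten the two lie within 0.3 kcal/mol; in 101 of the 104 ranked pairs the lower member stays the same; single reaction energies are shifted at least twice as much, 3.8 kcal/mol against 0.1 kcal/mol in the median; the accuracy of either level is not what these counts test.

The rule, applied to this pair, misses by 0.2 kcal/mol, within the 0.3 kcal/mol allowed; and the trifluoromethyl member keeps the lower reaction energy from B3LYP-D3(BJ)/def2-SVP to B3LYP-D3(BJ)/def2-TZVP.

How often such an estimate holds was counted on some computed cases of the class; for further cases it may hold less often.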